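In the alkene `C[C:4](C)=[CH:7]OC(F)(F)F`, C4 carries two methyl groups, while C7 carries one hydrogen and a trifluoromethoxy group, attached through its oxygen. C4 and C7 are joined by a double bond. The second reactant, `[N-:3]=[N+:6]=[O:8]`, is an open chain of three atoms, N3, N6 and O8, with a formal negative charge on N3 and a formal positive charge on N6. The product side holds one molecule, `C[C:4]1(C)[N:3]=[N:6][O:8][C@H:7]1OC(F)(F)F`. The step drawn here, read from left to right, is a 1,3-dipolar cycloaddition of nitrous oxide to an alkene. The product is a ring of five atoms, running C4, N3, N6, O8, C7. Two bonds are new: O8-C7 forms at the carbon with the trifluoromethoxy group, and N3-C4 forms at the carbon with the two methyl groups. No bond is lost outright; O8-N6 drops to a single bond, and C7-C4 drops to a single bond. The formal charges of N3 and N6 are absent from the product. C7 now bears four different groups, namely hydrogen, O8, C4 and the oxygen of the trifluoromethoxy group, and the drawing fixes its configuration. C4 bears the two methyl groups, N3 and C7. The comparison is of electronic energies in the gas phase; a reaction energy is the difference between the separate, relaxed molecules of the two sides; both levels are run on one set of geometries, from B3LYP-D3(BJ)/def2-SVP. At B3LYP-D3(BJ)/def2-SVP this step's reaction energy is -10.9 kcal/mol; at ωB97M-V/def2-TZVP it is -16.8 kcal/mol; that is a shift of -5.9 kcal/mol. Within the class, over 284 counted steps, the shift has its median at -4.8 kcal/mol; -6.0 kcal/mol to -3.9 kcal/mol holds eight of ten; among those counted, this step lies inside that span. Given a further step of the class, the class's rule gives that step's reaction energy at ωB97M-V/def2-TZVP as the one at B3LYP-D3(BJ)/def2-SVP less 4.8 kcal/mol, give or take 1.2 kcal/mol (how far that span reaches from its median); such a margin covers the move from one level to the other and says nothing of the error left at the second. Worked on this step, -10.9 kcal/mol less 4.8 kcal/mol makes -15.7 kcal/mol; the value computed at ωB97M-V/def2-TZVP is -16.8 kcal/mol, 1.1 kcal/mol away, inside the margin; if the 4.8 kcal/mol is left out, the gap comes to 5.9 kcal/mol.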